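Begin with what the drawing of `CC[C@@:5]1(c2ccc(F)cc2)[CH2:6][C:1](=O)[O:3]1` can be trusted to show. The ring has four atoms. C5 carries an ethyl group and a para-fluorophenyl ring, and it is joined inside the ring to O3 and to the methylene carbon C6. C1 is the carbonyl carbon, joined to C6 and to O3.

Which pairs of ring bonds can go? Two pairs are open, and each gives two molecules. One path is the loss of a ketene, `CC[C@@:5]1(c2ccc(F)cc2)[CH2:6][C:1](=O)[O:3]1>>CC[C:5](c1ccc(F)cc1)=[O:3].O=[C:1]=[CH2:6]`. On that path C6-C5 and O3-C1 break, while C5-O3 and C6-C1 each rise to a double bond. The other is the loss of carbon dioxide, `CC[C@:5]1(c2ccc(F)cc2)[CH2:6][C:1](=O)[O:3]1>>CC[C:5](c1ccc(F)cc1)=[CH2:6].O=[C:1]=[O:3]`. On that path C6-C1 and C5-O3 break, while C6-C5 and O3-C1 each rise to a double bond. The reactants drawn for the two paths are mirror images, but either enantiomer can take either path.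

What could be guessed from the drawings alone? The forecaster reasoned that the groups on C5 would decide the matter. The forecaster reasoned that C5 would take on positive character as C5-O3 stretched. It expected the aryl ring and the ethyl group to stabilise that charge. The forecaster judged that carbon dioxide would be a very stable piece to lose. It argued that ketene would be a poor leaving piece and that nothing on C5 would help O3-C1 to break. The forecaster expected that the loss of carbon dioxide path would have the lower barrier, and it guessed a size for the gap.

Unless something else is named, an energy here is an electronic energy at ωB97M-V/def2-TZVP on geometries from B3LYP-D3(BJ)/def2-SVP in the gas phase, and a barrier is counted from the reactant at its lowest located minimum. The blind forecast that the loss of carbon dioxide path would have the lower barrier holds: the barrier in electronic energy above the reactant at its lowest located minimum at ωB97M-V/def2-TZVP//B3LYP-D3(BJ)/def2-SVP in the gas phase on the loss of carbon dioxide path, 37.7 kcal/mol, is lower than that on the loss of a ketene path, 54.3 kcal/mol. As for the margin, the blind forecast of 15.0 kcal/mol for the gap by which the loss of carbon dioxide path would lie below the other, both barriers taken in electronic energy above the reactant at its lowest located minimum at ωB97M-V/def2-TZVP//B3LYP-D3(BJ)/def2-SVP in the gas phase, came out 1.6 kcal/mol too small, which counts as a hit.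

Two barriers leave open what the structures behind them look like. Lengths and bond orders have to speak next, and the bond orders are of Wiberg's kind, in the IAO basis, at B3LYP-D3(BJ)/def2-SVP. Start with one saddle point, whose optimised geometry has 2.43 Å for C6-C5 and 1.60 Å for O3-C1 at the transition state of the loss of a ketene path. How much of each change has been made there? C6-C5 has made 71% of its change in bond order, and O3-C1 has made 41% of its change in bond order. At the transition state of the loss of a ketene path, C6-C5 is further along than O3-C1.

Does the second saddle point look any different? Its optimised geometry has 1.69 Å for C6-C1 and 2.29 Å for C5-O3 at the transition state of the loss of carbon dioxide path. And the bond orders? C5-O3 has made 85% of its change in bond order, and C6-C1 has made 29% of its change in bond order. At the transition state of the loss of carbon dioxide path, C5-O3 is further along than C6-C1.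

One question on the position along each path remains open. The transition state is central in both paths.

Now the two barriers have to be weighed in a single comparison. The loss of carbon dioxide path is favoured over the loss of a ketene path, of the paths computed, and the barrier in electronic energy above the reactant at its lowest located minimum at ωB97M-V/def2-TZVP//B3LYP-D3(BJ)/def2-SVP in the gas phase of the loss of carbon dioxide path lies 16.6 kcal/mol below that of the loss of a ketene path.

What of the two sides of each reaction, apart from any barrier? Here the separated products are set against the reactant. The reaction energy in electronic energy between the separate, relaxed molecules of the two sides at ωB97M-V/def2-TZVP//B3LYP-D3(BJ)/def2-SVP in the gas phase on the loss of carbon dioxide path, -6.1 kcal/mol, is lower than that on the loss of a ketene path, 26.7 kcal/mol.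

How do the barriers stand at the level that supplied the geometries? The barrier in electronic energy above the reactant at its lowest located minimum at B3LYP-D3(BJ)/def2-SVP in the gas phase on the loss of a ketene path, 47.5 kcal/mol, is higher than that on the loss of carbon dioxide path, 31.1 kcal/mol.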